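Reading `[CH:3]#[N+:4][CH2-:7].CN(C)C(=O)[CH:8]=[C:5](C)C>>CN(C)C(=O)[C@@H:8]1[CH2:7][N:4]=[CH:3][C:5]1(C)C` by its labels, the bonds to be made are C3-C5 and C7-C8, and no bond is drawn as broken. The step drawn here, read from left to right, is a 1,3-dipolar cycloaddition of a nitrile ylide to an alkene. The nitrile ylide `[CH:3]#[N+:4][CH2-:7]` is a chain of three heavy atoms: C3 carries one hydrogen and a triple bond to N4, N4 carries the formal positive charge, and C7 is a methylene end with the formal negative charge. The alkene `C[C:5](C)=[CH:8]C(=O)N(C)C` has its double bond between C5 and C8. C5 bears two methyl groups, and C8 bears one hydrogen and the dimethylamide group, attached through its carbonyl carbon. In the product `CN(C)C(=O)[C@@H:8]1[CH2:7][N:4]=[CH:3][C:5]1(C)C` the new bonds close a five-membered ring, and C5-C8 drops to a single bond. N4 and C3 are now joined by a double bond, and C7 is a ring methylene between N4 and C8. C5 now bears four carbon substituents, C8 is a stereocentre, and the product carries no formal charge. Geometries from B3LYP-D3(BJ)/def2-SVP; on them electronic energies in the gas phase, barriers from the separated molecules. This step's barrier reads 5.7 kcal/mol at M06-2X/def2-TZVP and 5.5 kcal/mol at ωB97M-V/def2-TZVP, a move by -0.2 kcal/mol. In its class 250 steps are computed alike, median move -0.2 kcal/mol; between -0.5 kcal/mol and +0.1 kcal/mol fall eight of ten moves: this step lies inside that span. Little comes from the class's median move, -0.2 kcal/mol, so look to the allowance; the ωB97M-V/def2-TZVP barrier of a next step computed alike is estimated from its M06-2X/def2-TZVP barrier by adding the class's median, and 0.3 kcal/mol is the allowance: among the steps counted the allowance covered eight of ten or more. With nothing added this step's barriers at M06-2X/def2-TZVP and at ωB97M-V/def2-TZVP lie 0.2 kcal/mol apart; counting the median in, the sum is 5.5 kcal/mol, the distance 0.0 kcal/mol: within the allowance. This step is itself among the 250 steps counted.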